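Let us put the step on the board and read it slowly: `Fc1cc(F)c[n:5]c1.[CH2:4]1[O:1][O:8]1>>Fc1cc(F)c[n+:5]([O-:1])c1.[CH2:4]=[O:8]`. The forecaster pictured the lone pair on N5 attacking O1 along the weak peroxide bond.

As drawn, from left to right, this step is an oxidation of a pyridine at nitrogen to its N-oxide by a dioxirane. Partner A is `Fc1c[n:5]cc(F)c1`, which bears N5, and partner B is `[CH2:4]1[O:1][O:8]1`, which bears O1, C4 and O8. Partner A is a six-membered ring with N5 as its one nitrogen, and its two fluorine atoms stand on the carbons meta to N5. Partner B is a three-membered ring: C4 is bonded to both O1 and O8, and O1 is bonded to O8. On the right of the arrow we draw `[O-:1][n+:5]1cc(F)cc(F)c1`, where N5 carries O1, with a positive formal charge on N5 and a negative one on O1. Beside it we draw `[CH2:4]=[O:8]`, where C4 and O8 remain. So N5-O1 forms, O1-O8 breaks and O1-C4 breaks, while O8-C4 rises to a double bond. The carbons and fluorine atoms of partner A keep the neighbours they have.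

What height should such a step have? The forecaster reasoned that the two meta fluorine atoms would act purely as inductive withdrawers. It reasoned that this should lower the nucleophilicity of N5 and raise the barrier above that of the unsubstituted ring. The forecaster thought the effect should stay within bounds, since the peroxide would be an unusually reactive electrophile. It argued, mistakenly, that the parent ring with two hydrogens on C4 should be the most reactive of its family, when electron-poor members such as difluorodioxirane are more reactive still.

Now the shape of the saddle point. The forecaster reasoned that a strongly exothermic step should give a transition state that resembles the reactants. It expected an early transition state. The forecaster expected O1-O8 to stretch appreciably as N5 approached. It expected O1-C4 to lengthen only modestly beyond its ring value.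

Let us turn to the calculation, and one convention comes in here: energies are given in electronic energy at ωB97M-V/def2-TZVP//B3LYP-D3(BJ)/def2-SVP in the gas phase and a barrier is counted from the separated molecules, unless something else is named. Across the arrow the calculation gives a -25.3 kcal/mol reaction energy between the separate, relaxed molecules of the two sides, in electronic energy at ωB97M-V/def2-TZVP//B3LYP-D3(BJ)/def2-SVP in the gas phase. We can divide the climb between the two partners, and the 1.4 kcal/mol of electronic energy to distort partner A, the 35.5 kcal/mol of electronic energy to distort partner B and the electronic interaction energy of -22.6 kcal/mol between them add up to the barrier of 14.3 kcal/mol in electronic energy above the separated molecules at B3LYP-D3(BJ)/def2-SVP in the gas phase. For the height of this saddle point, the barrier in electronic energy above the separated molecules in the gas phase, always with the saddle point and the minima on both sides as optimised at B3LYP-D3(BJ)/def2-SVP, comes to 14.3 kcal/mol at B3LYP-D3(BJ)/def2-SVP, 14.3 kcal/mol at B3LYP-D3(BJ)/6-31G(d), 14.5 kcal/mol at B3LYP-D3(BJ)/def2-TZVP, 23.1 kcal/mol at ωB97X-D/def2-SVP and 24.6 kcal/mol at ωB97M-V/def2-TZVP. The blind forecast of 17.0 kcal/mol for the barrier in electronic energy above the separated molecules at ωB97M-V/def2-TZVP//B3LYP-D3(BJ)/def2-SVP in the gas phase turned out 7.6 kcal/mol too low.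

We step along the peroxide bond of partner B next, which starts at an O1-O8 distance of 1.49 Å at the reactant end of the path and stands at an O1-O8 distance of 1.97 Å at the transition state. The forecast of 1.95 Å for O1-O8 turned out 0.02 Å too short, which counts as a hit. On the other side of O1, the ring bond to carbon goes from an O1-C4 distance of 1.38 Å at the reactant end of the path to an O1-C4 distance of 1.47 Å at the transition state. The forecast of 1.48 Å for O1-C4 turned out 0.01 Å too long, which counts as a hit. For the forming bond on the board we write an N5-O1 distance of 1.74 Å and an N5-O1 distance of 1.26 Å at the product end of the path.

Distances alone leave us wanting a second measure, and we fix our terms: by bond order is meant the Wiberg bond order in the IAO basis, by charge the IAO charge, at B3LYP-D3(BJ)/def2-SVP. At the saddle point we write down a bond order of 0.54 for N5-O1 at the transition state, a bond order of 0.42 for O1-O8 and a bond order of 0.80 for O1-C4. The remaining ring bond of partner B comes with a bond order of 1.22 for O8-C4.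

Which way does charge run between the partners? Two pairings of frontier orbitals stand on the board, and the gap from the HOMO of partner A to the LUMO of partner B at B3LYP-D3(BJ)/def2-SVP, 6.6 eV, is larger than the gap from the HOMO of partner B to the LUMO of partner A at B3LYP-D3(BJ)/def2-SVP, 6.2 eV. As for the charge itself, partner A has given up 0.48 e of charge at the transition state, and partner B has taken up 0.48 e of charge at the transition state. At the ring nitrogen we note N5 with a charge of -0.26 e at the reactant end of the path and N5 with a charge of 0.03 e at the transition state. Over on partner B we note O8 with a charge of -0.23 e at the reactant end of the path and O8 with a charge of -0.48 e at the transition state.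

How far has each bond travelled when the system stands at the top? O1-O8 has covered 57% of the way to its product bond order, and O1-C4 has covered 16% of the way to its product bond order. N5-O1 has covered 42% of the way to its product bond order. The three forming and breaking bonds have made 38% of their change in bond order on average. The blind forecast that the transition state would be early holds: this is an early transition state.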